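In `COC(=O)[CH:1]=[N+:6]=[N-:2].CC[CH:8]=[S:3]>>CC[C@@H:8]1[N:2]=[N:6][C@H:1](C(=O)OC)[S:3]1` two bonds have to be made, C1-S3 and N2-C8, while C1-N6 and S3-C8 each drop to a single bond. The step drawn here, read from left to right, is a 1,3-dipolar cycloaddition of a diazo compound to a thiocarbonyl group. The diazo compound is methyl diazoacetate. Its carbon C1 carries one hydrogen and the methyl ester group, attached through the carbonyl carbon, and is double-bonded to N6. N6 bears the formal positive charge and is double-bonded to the terminal atom N2, which bears the formal negative charge. The thiocarbonyl compound is propanethial, a thioaldehyde. Its carbon C8 carries one hydrogen and an ethyl group and is double-bonded to S3, which has no other substituent. New in the product is a five-membered ring in which S3 lies between C1 and C8, while N6 and N2 span the other side. The formal charges of the diazo unit are gone. C1 now bears the ester group and one hydrogen, C8 the ethyl group and one hydrogen, and each of these two carbons is a stereocentre with its configuration drawn. In this class two molecules meet at the saddle point; its barriers here are measured from the separated molecules, at B3LYP-D3(BJ)/def2-SVP, on that level's own geometries and harmonic frequencies, each gas ideal at 1 atm, 298.15 K. From electronic to Gibbs free energy a barrier adds three changes: zero-point energy, thermal enthalpy, and entropy times minus the temperature. In electronic energy the barrier is 3.1 kcal/mol, in free energy 17.7 kcal/mol: this step's correction comes to +14.6 kcal/mol. The entropy term alone comes to +13.6 kcal/mol: at the saddle point two molecules move as one unit, and free motion has turned into vibration. Among 44 steps of this class the correction runs from +13.7 kcal/mol to +14.9 kcal/mol in four cases of five, with +14.4 kcal/mol as its median; the step told here lies inside that range. To estimate a further step of this class, add 14.4 kcal/mol to its electronic barrier and expect to be within 0.7 kcal/mol, as for at least four in five counted steps. The rule's answer for this step is 17.5 kcal/mol, the calculated barrier 17.7 kcal/mol; they part by 0.2 kcal/mol: inside the margin.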